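What stands on the reacting atoms? One molecule, `C[CH:9]=[C:3]=O`, has C9 bearing a methyl group and a hydrogen, joined by a double bond to C3. C3 carries the oxygen and nothing else besides C9. The other molecule, `C[CH:1]=[C:5]=O`, repeats this pattern, with the methyl group and hydrogen on C1 and the oxygen on C5.

What has to change? The product `C[C@H:9]1[C:5](=O)[C@@H:1](C)[C:3]1=O` is a four-membered ring. Around it, the carbons that bear a methyl group alternate with the carbons that bear an oxygen. Two bonds form, C9-C5 and C3-C1. C9-C3 and C1-C5 each drop to a single bond.

What might one foresee from these structures alone? The forecaster reasoned that C9 and C1 would act as nucleophilic ends and that C3 and C5 would act as electrophilic carbonyl carbons. It expected C1 to attack C3 first. The forecaster argued that this attack would build up enolate character on the oxygen at C3 and cationic character at C5. C9-C5 would then close the ring in a distinct second phase past the saddle point, giving a path in two stages. The forecaster reasoned that the first bond would have to be fairly far on before the charge could be stabilized. It concluded that the transition state would be central. The forecaster guessed a figure for the barrier as well, for a dimerization with no activating group, counted from the complex of the two molecules.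

Before any height is named, two conventions are due. For the energies that come now, barriers are counted from the complex of the two partners; unless something else is named they are given in electronic energy, in the gas phase, at B3LYP-D3(BJ)/def2-SVP. Throughout, by bond order is meant the Wiberg bond order in the IAO basis, by charge the IAO charge.

How high is the pass between the complex and the ring? The calculation finds a barrier of 16.0 kcal/mol in electronic energy above the complex of the two partners at B3LYP-D3(BJ)/def2-SVP in the gas phase, beside a barrier of 18.5 kcal/mol in electronic energy above the complex of the two partners at ωB97M-V/def2-TZVP//B3LYP-D3(BJ)/def2-SVP in the gas phase. On the height of the pass, the blind forecast of 28.0 kcal/mol for the barrier in electronic energy above the complex of the two partners at B3LYP-D3(BJ)/def2-SVP in the gas phase came out 12.0 kcal/mol too high.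

Where along the path does the transition state stand? The two new bonds, C9-C5 and C3-C1, are the ones to watch. At 25% of the stretch of the path in which the bonds change the electronic energy at B3LYP-D3(BJ)/def2-SVP in the gas phase is 15.5 kcal/mol above the complex of the two partners, with C9-C5 at 1.89 Å (bond order 0.46), C3-C1 at 2.81 Å (0.08). The top of the path comes next: the transition state lies at 32% of the stretch of the path in which the bonds change. The blind forecast that the transition state would be central does not hold: judged by how far the bond changes have come, the transition state is early.

Do the two new bonds change together or one after the other? The answer needs a look past the saddle point, at the same two distances on the way down to the ring. At 75% of the stretch of the path in which the bonds change the electronic energy at B3LYP-D3(BJ)/def2-SVP in the gas phase is 4.3 kcal/mol above the complex of the two partners, with C9-C5 at 1.56 Å (bond order 0.86), C3-C1 at 2.02 Å (0.60). Each bond can also be placed by the point at which its change is at the midway mark. C9-C5 reaches half of its change at 26% of the stretch of the path in which the bonds change, and C3-C1 reaches half of its change at 62% of that stretch. As for the sequence, the blind forecast that C3-C1 would change before C9-C5 along the path does not hold: along the path C3-C1 lags behind C9-C5.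

In how many stages does the path run? The forecast that the path would run in two stages does not hold: along the path the bonds change in one stage.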